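Look at what is drawn, and take nothing else on trust: `O=c1o[c:1](-c2ccccc2)[cH:4][cH:3][cH:2]1.Cl[C:7]#[CH:6]>>O=C1O[C@@:1]2(c3ccccc3)[CH:4]=[CH:3][C@@H:2]1[CH:6]=[C:7]2Cl`. The left-hand molecule has a six-membered ring. In that ring C1 carries the phenyl group and is bonded to the ring oxygen, while C2 stands next to the carbonyl carbon. On the other partner C7 bears the chlorine and C6 bears a hydrogen. Two bonds form, C2-C6 and C1-C7. C3-C4 rises to a double bond, C1-C4 and C2-C3 drop to single bonds, and C6-C7 drops from a triple to a double bond. The step drawn here, read from left to right, is a Diels-Alder reaction of a 2-pyrone with an alkyne.

The forecaster reasoned that both new bonds would form across a single saddle point with no intermediate. It argued, mistakenly, that C1 would be the electron-rich end of the ring and C2 the electron-poor end, whereas in this pyrone the reverse is true. It expected the chlorine to push density onto C6 and leave C7 the electrophilic site. The forecaster concluded that C1-C7 should change before C2-C6. The forecaster reasoned that the barrier should be raised by the stabilisation the ring would give up and by a weakly activated alkyne. It judged that a strongly downhill step would put the transition state at the centre of the path.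

Every figure needs its terms: unless something else is named, an energy here is an electronic energy at B3LYP-D3(BJ)/def2-SVP in the gas phase, and a barrier is counted from the complex of the two partners. Likewise, charges are IAO charges and bond orders are Wiberg bond orders in the IAO basis.

Take a point on the way up: how long are C2-C6 and C1-C7 there? 25% into the stretch of the path in which the bonds change, the electronic energy at B3LYP-D3(BJ)/def2-SVP in the gas phase stands at 23.0 kcal/mol above the complex of the two partners; C2-C6 is 2.28 Å long (bond order 0.21), C1-C7 is 2.53 Å long (0.13).

Where does the transition state lie? The transition state comes at 38% of the stretch of the path in which the bonds change. The blind forecast that the transition state would be central does not hold: the two forming bonds have made 32% of their change in bond order at the transition state, on average: by that measure (under 40% early, over 60% late) it is early; where it lies on the way, in per cent of the stretch, is another measure.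

How high is that saddle point, measured twice? The calculation gives a barrier of 28.6 kcal/mol in electronic energy above the complex of the two partners at ωB97M-V/def2-TZVP//B3LYP-D3(BJ)/def2-SVP in the gas phase. Beside it stands a barrier of 25.3 kcal/mol in electronic energy above the complex of the two partners at B3LYP-D3(BJ)/def2-SVP in the gas phase. The blind forecast of 27.0 kcal/mol for the barrier in electronic energy above the complex of the two partners at B3LYP-D3(BJ)/def2-SVP in the gas phase came out 1.7 kcal/mol too high, which counts as a hit.

Could an intermediate hide behind that one saddle point? The blind forecast that the path would run in one stage holds: the path runs in one stage.

Do C1-C7 and C2-C6 change one after the other? The forecast that C1-C7 would change before C2-C6 along the path has the numbers leaning against it: they put C2-C6 ahead, though not by enough on every measure for a firm call. C2-C6 is half changed at 46% of the stretch of the path in which the bonds change, and C1-C7 is half changed at 57% of that stretch.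

Back to C2-C6 and C1-C7: how long are they further along the path? 73% into the stretch of the path in which the bonds change, the electronic energy at B3LYP-D3(BJ)/def2-SVP in the gas phase stands at 3.4 kcal/mol above the complex of the two partners; C2-C6 is 1.75 Å long (bond order 0.83), C1-C7 is 2.02 Å long (0.66).

At 73% of that stretch the path is not yet at its end: the energy there lies 34.0 kcal/mol above the minimum at the product end of the path. The calculation assigns the step a reaction energy of -30.6 kcal/mol in electronic energy between the minima at the two ends of the path at B3LYP-D3(BJ)/def2-SVP in the gas phase.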